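Student: When these two molecules react, which new bond gets going first?

Tutor: Let us begin with the step as drawn: `CC[C:6]#[C:8][CH2:7][B:9]1OCCO1.C[CH:5]=[O:1]>>CC[C:6](=[C:8]=[CH2:7])[C@@H:5](C)[O:1][B:9]1OCCO1`. The step drawn here, read from left to right, is a propargylboration of an aldehyde, in which the far end of the triple bond takes the carbonyl carbon over a ring of six. Partner A is `CC[C:6]#[C:8][CH2:7][B:9]1OCCO1`, which bears C6, C7, C8 and B9, and partner B is `C[CH:5]=[O:1]`, which bears O1 and C5.

Now read the structures. In partner A, B9 sits in a ring of five atoms with two oxygens and carries the methylene carbon C7. C7 is joined to C8, C8 is triple-bonded to C6, and C6 carries an ethyl group. In partner B, the carbonyl carbon C5 carries a methyl group and a hydrogen and is double-bonded to O1. Comparing the two sides, two bonds form, C6-C5 and B9-O1, and one breaks, C7-B9. In the same step, O1-C5 drops to a single bond, C6-C8 drops to a double bond and C8-C7 rises to a double bond.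

That leaves your question in several parts. Do these changes come in one stage or in several? How far has each bond come at the transition state? Which way does charge move between the partners, and how high is the barrier?

A word on measures comes next: by bond order is meant the Wiberg bond order in the IAO basis, by charge the IAO charge, at B3LYP-D3(BJ)/def2-SVP. Along the path the bonds change in one stage. At the saddle point, the optimised structure has 2.18 Å for C6-C5 and 1.51 Å for B9-O1 and 1.75 Å for C7-B9 at the transition state. The breaking bond starts from C7-B9 at 1.58 Å at the reactant end of the path, and the forming bonds arrive at C6-C5 at 1.53 Å at the product end of the path and B9-O1 at 1.35 Å.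

Take the boron-oxygen contact: B9-O1 has made 64% of its change in bond order at the transition state. For the other two bonds, C6-C5 has made 33% of its change in bond order, and C7-B9 has made 32% of its change in bond order. Along the path C6-C5 and C7-B9 change together. Coming back to your question, along the path C6-C5 lags behind B9-O1, and along the path C7-B9 lags behind B9-O1. Placing the saddle point on the path, this is a central transition state, and on average the three forming and breaking bonds stand at 43% of their change in bond order at the transition state.

Which partner gives up charge on the way there? In the calculation, partner B has given up 0.10 e of charge at the transition state, and partner A has taken up 0.10 e of charge at the transition state.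

Now the energy. What follows is electronic energy at ωB97M-V/def2-TZVP on geometries from B3LYP-D3(BJ)/def2-SVP in the gas phase, with each barrier counted from the complex of the two partners, wherever nothing else is named. The two partners have to pass a barrier that comes to 12.4 kcal/mol in electronic energy above the complex of the two partners at ωB97M-V/def2-TZVP//B3LYP-D3(BJ)/def2-SVP in the gas phase. Where does the step end? The path closes with a -32.4 kcal/mol reaction energy in electronic energy between the minima at the two ends of the path at ωB97M-V/def2-TZVP//B3LYP-D3(BJ)/def2-SVP in the gas phase.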